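Bonds to make and break, then: in `CC(=O)[C:2]#[N+:8][O-:5].O=C(C(F)(F)F)[CH:7]=[CH2:4]>>CC(=O)[C:2]1=[N:8][O:5][C@H:7](C(=O)C(F)(F)F)[CH2:4]1`, C2-C4 and O5-C7 are the two that form, and none breaks outright. C2-N8 drops to a double bond, and C4-C7 drops to a single bond.

A synthetic chemist reads this as a nitrile oxide adding across a vinyl ketone. Take the nitrile oxide: its working part is a chain of three atoms, C2, N8 and O5, with a triple bond from C2 to N8, a formal plus charge on N8 and a formal minus charge on O5. C2 also carries an acetyl group. Now the partner: C4 is the methylene end of the double bond, with two hydrogens, and C7 carries one hydrogen and the trifluoroacetyl group.

The chain has C2 and O5 as its ends, and the double bond has C4 and C7 as its ends. Join C2 to C4 and O5 to C7, and a ring closes. Walk around the product and you count C2, N8, O5, C7 and C4, a five-membered ring with a double bond from C2 to N8. This ring is an isoxazoline, and the product as drawn has no formal charges. The oxygen end of the chain has gone to the carbon that holds the trifluoroacetyl group, and the carbon end has gone to the methylene. C7 is now a stereocentre, drawn as one configuration.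

At the saddle point the reacting atoms form a ring of five atoms. How high is the pass on the way to the product?

Each number in a solvent rests on single points at the gas-phase geometries, in electronic energy at B3LYP-D3(BJ)/def2-SVP, and is set against the gas phase; the barrier is counted from the complex of the two partners; up to 0.5 kcal/mol counts as about the same. The calculation gives this step a barrier of 9.9 kcal/mol in the gas phase. For acetonitrile, the conductor-like model lowers the barrier by 2.2 kcal/mol; SMD lowers it by 2.6 kcal/mol. The acetyl group on C2 and the trifluoroacetyl group on C7 both come through the step intact as drawn. For toluene, the conductor-like model lowers the barrier by 1.2 kcal/mol; SMD lowers it by 1.3 kcal/mol. In the conductor-like model the barrier comes out 1.0 kcal/mol lower in acetonitrile than in toluene. By charge is meant the IAO charge. The labelled atoms are the nitrile oxide's carbon C2, nitrogen N8 and oxygen O5 and the two alkene carbons C4 and C7; at them C2-C4 and O5-C7 form, C2-N8 drops to a double bond and C4-C7 drops to a single bond. Signs aside, the labelled atoms bear 0.17 e less charge at the transition state than at the reactant end of the path. Of every 100 steps computed alike whose labelled atoms bear over 0.10 e less charge, signs aside, at the transition state, acetonitrile in the conductor-like model lowers the barrier in 31, leaves it about the same in 35 and raises it in 34: this step is one of the 31 with the lower barrier; in SMD acetonitrile lowers this step's barrier.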